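Start with what is drawn, here in `C[O:8][C:2]Cl.C[SiH:5](C)C>>C[O:8][C@H:2](Cl)[Si:5](C)(C)C`. Look at C2 on the left. It carries a chlorine atom and a methoxy group, joined through O8, and nothing else. Now the partner: Si5 carries three methyl groups and H5. What must change? On the right, C2 holds Si5 and the former H5 as well as the chlorine and the oxygen, so two bonds form, C2-Si5 and C2-H5, and one breaks, Si5-H5. Notice where the new bonds end: both of them at C2. Notice too that Si5 and H5 are bonded to each other on the left, so both atoms come from one partner and end up on one carbon.

The step drawn here, read from left to right, is an insertion of a singlet carbene into the Si-H bond of a hydrosilane.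

How do you put a number on this step? You need a saddle point, and you need the minima on both sides. The saddle point and those minima were optimised at B3LYP-D3(BJ)/def2-SVP, and every other level you meet today is a single point on those geometries. Two questions stand open. How high is the barrier, and what is the reaction energy? And how far do these answers differ from level to level?

One convention for all that comes: barriers are counted from the separated molecules; unless something else is named they are given in electronic energy, in the gas phase, at B3LYP-D3(BJ)/def2-SVP.

Begin where the geometry was found: the calculation gives a 6.4 kcal/mol barrier in electronic energy above the separated molecules at B3LYP-D3(BJ)/def2-SVP in the gas phase. The step as a whole carries a reaction energy in electronic energy between the separate, relaxed molecules of the two sides at B3LYP-D3(BJ)/def2-SVP in the gas phase that comes to -65.9 kcal/mol.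

Next comes a single point on each of those structures. What is the barrier here? You find a 7.7 kcal/mol barrier in electronic energy above the separated molecules at M06-2X/6-311+G(d,p)//B3LYP-D3(BJ)/def2-SVP in the gas phase. For the whole step you have a reaction energy in electronic energy between the separate, relaxed molecules of the two sides at M06-2X/6-311+G(d,p)//B3LYP-D3(BJ)/def2-SVP in the gas phase that comes to -66.8 kcal/mol. How does that barrier stand against the one you began with? Set against B3LYP-D3(BJ)/def2-SVP, M06-2X/6-311+G(d,p)//B3LYP-D3(BJ)/def2-SVP raises the barrier, counted from the separated molecules, by 1.3 kcal/mol, both in electronic energy in the gas phase.

Then comes one more single point on the same structures. What does it give you? The saddle point lies at a 4.3 kcal/mol barrier in electronic energy above the separated molecules at PBE0-D3(BJ)/def2-TZVP//B3LYP-D3(BJ)/def2-SVP in the gas phase. The two sides of the step are separated by a reaction energy in electronic energy between the separate, relaxed molecules of the two sides at PBE0-D3(BJ)/def2-TZVP//B3LYP-D3(BJ)/def2-SVP in the gas phase that comes to -66.7 kcal/mol. And the shift against the level of the geometry? Set against B3LYP-D3(BJ)/def2-SVP, PBE0-D3(BJ)/def2-TZVP//B3LYP-D3(BJ)/def2-SVP lowers the barrier, counted from the separated molecules, by 2.1 kcal/mol, both in electronic energy in the gas phase.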